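Which bonds must be made and broken in `C[C-:7]([CH:4]=[CH2:3])[N+:5](c1ccc(F)cc1)=[CH2:8]>>C[C:7]1=[CH:4][CH2:3][CH2:8][N:5]1c1ccc(F)cc1`? C8-C3 forms. Nothing breaks outright in the drawing. N5-C8 drops to a single bond. C7-C4 rises to a double bond. C4-C3 drops to a single bond. I check the two ends of the new bond. C8 is the methylene end on N5. C3 is the terminal carbon of the vinyl group on C7. N5 carries the fluorophenyl group on both sides of the arrow, and C7 carries the methyl group on both sides. On the left, N5 bears a formal plus charge and C7 a formal minus charge. On the right, both formal charges are gone. The product holds a five-membered ring with one nitrogen in it.

The step drawn here, read from left to right, is a 1,5-electrocyclisation of a C-vinyl azomethine ylide.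

Now I put down what is open. How high is the saddle point? Which number do I quote, when one saddle point can carry several? Does that number move when I change the method on the same geometries? Does it move when I add a continuum solvent?

I fix the convention before I quote anything: here the level is ωB97M-V/def2-TZVP//B3LYP-D3(BJ)/def2-SVP in the gas phase, energies are told in electronic energy and a barrier is measured from the reactant at its lowest located minimum, save where something else is named. My reference number is a 9.6 kcal/mol barrier above the reactant at its lowest located minimum, in electronic energy at ωB97M-V/def2-TZVP//B3LYP-D3(BJ)/def2-SVP in the gas phase. Now I hold the geometries still and change the method alone. The barrier in electronic energy above the reactant at its lowest located minimum in the gas phase, always with the saddle point and the minima on both sides as optimised at B3LYP-D3(BJ)/def2-SVP, comes to 11.1 kcal/mol at B3LYP-D3(BJ)/def2-SVP, 10.9 kcal/mol at M06-2X/6-311+G(d,p), 9.8 kcal/mol at ωB97X-D/def2-SVP and 9.6 kcal/mol at ωB97M-V/def2-TZVP.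

I take the shifts one at a time. Going from B3LYP-D3(BJ)/def2-SVP to M06-2X/6-311+G(d,p)//B3LYP-D3(BJ)/def2-SVP, in electronic energy in the gas phase, moves the barrier, counted from the reactant at its lowest located minimum, by 0.2 kcal/mol: the two values count as about the same. Next, going from B3LYP-D3(BJ)/def2-SVP to ωB97X-D/def2-SVP//B3LYP-D3(BJ)/def2-SVP, in electronic energy in the gas phase, lowers the barrier, counted from the reactant at its lowest located minimum, by 1.3 kcal/mol.

Last come the continuum solvents. I begin with one solvent and both models. Going from the gas phase to a conductor-like polarizable continuum model of acetonitrile at B3LYP-D3(BJ)/def2-SVP, in electronic energy, moves the barrier, counted from the reactant at its lowest located minimum, by 0.1 kcal/mol: the two values count as about the same. Then, going from the gas phase to the SMD (solvation model based on density) continuum model of acetonitrile at B3LYP-D3(BJ)/def2-SVP, in electronic energy, moves the barrier, counted from the reactant at its lowest located minimum, by 0.2 kcal/mol: the two values count as about the same. I switch to the other solvent and repeat the pair. Going from the gas phase to a conductor-like polarizable continuum model of toluene at B3LYP-D3(BJ)/def2-SVP, in electronic energy, moves the barrier, counted from the reactant at its lowest located minimum, by 0.1 kcal/mol: the two values count as about the same. Then, going from the gas phase to the SMD (solvation model based on density) continuum model of toluene at B3LYP-D3(BJ)/def2-SVP, in electronic energy, moves the barrier, counted from the reactant at its lowest located minimum, by 0.1 kcal/mol: the two values count as about the same.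

Where does the step lead? I go to the ring at the far end of the path. The step has a reaction energy of -51.4 kcal/mol between the minima at the two ends of the path, in electronic energy at ωB97M-V/def2-TZVP//B3LYP-D3(BJ)/def2-SVP in the gas phase. The same step has a reaction energy of -45.7 kcal/mol between the minima at the two ends of the path, in electronic energy at B3LYP-D3(BJ)/def2-SVP in the gas phase.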